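Question: for the step `FC(F)[CH2:3][OH:5].C[C:9](c1ccoc1)=[O:4]>>FC(F)[CH:3]=[O:5].C[C@H:9](c1ccoc1)[OH:4]`, how high is the barrier and what does the transition state look like?

A forecaster could see the structures, the bonds that change, the level and the medium, and it could see no number from the calculation. As drawn, from left to right, this step is an uncatalysed transfer of two hydrogens from an alcohol to a carbonyl group. Partner A is `[OH:5][CH2:3]C(F)F`, which bears O5, C3, H5 and H3, and partner B is `C[C:9](=[O:4])c1ccoc1`, which bears O4 and C9. The difluoromethyl group stands on C3, and C9 bears a methyl group and a furan ring. As drawn, H3 leaves C3 for C9 and H5 leaves O5 for O4. C3-O5 rises to a double bond, and C9-O4 drops to a single bond.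

The forecaster reasoned that both hydrogens would move in one concerted event through a cyclic arrangement of C3, O5, H5, O4, C9 and H3. It expected the two fluorines on the carbon next to C3 to make C3 a poor hydride donor. Conjugation with the furan ring was thought to lower the electrophilicity of the carbonyl group at C9. The forecaster argued that losing this conjugation in the product alcohol should reduce the driving force. The difluoromethyl group next to the carbonyl of the product aldehyde was thought to destabilise that molecule. The forecaster concluded that the step should be endergonic and that the transition state should therefore lie late. It pictured the hydride already closer to C9 than to C3 at that point. It expected H3-C3 to be stretched and H3-C9 to be somewhat shorter than H3-C3. The forecaster expected the barrier to carry the cost of moving both hydrogens with no metal or base to organise them, and the entropic cost of bringing two separated molecules together. It guessed a figure for that free energy of activation.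

Now the geometry, bond by bond. On the giving side the path opens with H3-C3 measuring 1.11 Å at the reactant end of the path and reaches H3-C3 measuring 1.32 Å at the transition state. The forecast of 1.42 Å for H3-C3 proved 0.10 Å too long, which counts as a hit. On the receiving side the path ends with H3-C9 measuring 1.11 Å at the product end of the path and passes through H3-C9 measuring 1.37 Å at the transition state. The forecast of 1.31 Å for H3-C9 proved 0.06 Å too short, which counts as a hit. For H5, the optimised saddle point has O5-H5 measuring 1.32 Å and H5-O4 measuring 1.10 Å.

Charges are IAO charges and bond orders are Wiberg bond orders in the IAO basis, at B3LYP-D3(BJ)/def2-SVP. How far have the four bonds come? Around H3, H3-C3 has made 49% of its change in bond order at the transition state, and H3-C9 has made 47% of its change in bond order. Around H5, O5-H5 has made 62% of its change in bond order, and H5-O4 has made 63% of its change in bond order. Of the two forming bonds, H5-O4 is further along than H3-C9 at the transition state. Across all four, the four forming and breaking bonds have made 55% of their change in bond order on average at the transition state. The blind forecast that the transition state would be late does not hold: this is a central transition state.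

Next comes the charge between the molecules: partner A has given up 0.14 e of charge at the transition state, and partner B has taken up 0.14 e of charge at the transition state. On the frontier orbitals, the gap from the HOMO of partner A to the LUMO of partner B at B3LYP-D3(BJ)/def2-SVP, 6.7 eV, is smaller than the gap from the HOMO of partner B to the LUMO of partner A at B3LYP-D3(BJ)/def2-SVP, 7.8 eV.

That leaves the energy. The setting, unless another is named: free energy (harmonic, 1 atm), PBE0-D3(BJ)/def2-SVP//B3LYP-D3(BJ)/def2-SVP, the gas phase, with a barrier measured from the separated molecules. The price of reshaping the two molecules is the next item: the electronic distortion energy of partner A at B3LYP-D3(BJ)/def2-SVP in the gas phase, 66.6 kcal/mol, is larger than that of partner B, 17.8 kcal/mol. Against that stands an electronic interaction energy of -58.0 kcal/mol between the two distorted partners at the transition state at B3LYP-D3(BJ)/def2-SVP in the gas phase. The drawn equation as a whole carries a reaction energy of 15.4 kcal/mol at PBE0-D3(BJ)/def2-SVP//B3LYP-D3(BJ)/def2-SVP in the gas phase, in free energy (harmonic, 1 atm), between the separate, relaxed molecules of the two sides. Two barriers remain. The calculation gives a barrier of 26.3 kcal/mol at B3LYP-D3(BJ)/def2-SVP in the gas phase, in electronic energy, above the separated molecules. The second, the one the question asks for, comes to a barrier of 33.9 kcal/mol at PBE0-D3(BJ)/def2-SVP//B3LYP-D3(BJ)/def2-SVP in the gas phase, in free energy (harmonic, 1 atm), above the separated molecules. The blind forecast of 49.0 kcal/mol for the barrier in free energy (harmonic, 1 atm) above the separated molecules at PBE0-D3(BJ)/def2-SVP//B3LYP-D3(BJ)/def2-SVP in the gas phase proved 15.1 kcal/mol too high. B3LYP-D3(BJ)/def2-SVP puts this step's electronic barrier too low: on the same geometries ωB97M-V/def2-TZVP gives 35.3 kcal/mol.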